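`CC/[N:7]=[CH:2]/[C:8](C(F)(F)F)=[N+:5]=[N-:4]`

Start with the drawing. An ethyl group sits on the imine nitrogen N7, C2 carries one hydrogen, and C8 bears the trifluoromethyl group and the diazo unit, whose nitrogens are N5 and N4. The step as drawn is `CC/[N:7]=[CH:2]/[C:8](C(F)(F)F)=[N+:5]=[N-:4]>>CC[n:7]1[cH:2][c:8](C(F)(F)F)[n:5][n:4]1`. As drawn, from left to right, this step is a ring closure of an alpha-diazoimine to a 1,2,3-triazole. The new bond is N7-N4. The product has a five-membered ring.

From these structures one would expect the lone pair on N7 to reach N4 with ease. The forecaster thought the ethyl group would make N7 a stronger nucleophile. It reasoned that the trifluoromethyl group would make the diazo unit a better acceptor. The forecaster assumed that the reactant would rest in an extended form. It expected part of the barrier to be the cost of rotating about C2-C8 and of lost conjugation. The forecaster concluded that the step should go readily. It reasoned that the new nitrogen-nitrogen bond, the loss of the diazo unit and the new triazole ring should all release energy. It expected the trifluoromethyl group to steady the open diazo form and offset part of that release.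

Numbers need a convention: unless the sentence names something else, read every energy as electronic energy at ωB97M-V/def2-TZVP on geometries from B3LYP-D3(BJ)/def2-SVP in the gas phase and every barrier as measured from the reactant at its lowest located minimum. The calculation finds a barrier that comes to 8.4 kcal/mol above the reactant at its lowest located minimum, in electronic energy at ωB97M-V/def2-TZVP//B3LYP-D3(BJ)/def2-SVP in the gas phase. The blind forecast of 11.0 kcal/mol for the barrier in electronic energy above the reactant at its lowest located minimum at ωB97M-V/def2-TZVP//B3LYP-D3(BJ)/def2-SVP in the gas phase came out 2.6 kcal/mol too high.

That same saddle point can be quoted in other kinds of energy. With zero-point energy included, the step shows a barrier that comes to 8.3 kcal/mol above the reactant at its lowest located minimum, in electronic energy with zero-point energy at ωB97M-V/def2-TZVP//B3LYP-D3(BJ)/def2-SVP in the gas phase. The enthalpy version is a barrier that comes to 7.7 kcal/mol above the reactant at its lowest located minimum, in enthalpy at ωB97M-V/def2-TZVP//B3LYP-D3(BJ)/def2-SVP in the gas phase.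

The free energy of activation is the gap in Gibbs energy between the saddle point and the reactant, the quantity a chemist uses to talk about rate. For this step it is a barrier that comes to 8.2 kcal/mol above the reactant at its lowest located minimum, in free energy (harmonic, 1 atm) at ωB97M-V/def2-TZVP//B3LYP-D3(BJ)/def2-SVP in the gas phase. A different treatment of the low modes yields a barrier that comes to 8.5 kcal/mol above the reactant at its lowest located minimum, in free energy (low modes after Grimme, 1 atm) at ωB97M-V/def2-TZVP//B3LYP-D3(BJ)/def2-SVP in the gas phase. A change of standard state yields a barrier that comes to 8.2 kcal/mol above the reactant at its lowest located minimum, in free energy (harmonic, 1 M) at ωB97M-V/def2-TZVP//B3LYP-D3(BJ)/def2-SVP in the gas phase. Both changes at once yield a barrier that comes to 8.5 kcal/mol above the reactant at its lowest located minimum, in free energy (low modes after Grimme, 1 M) at ωB97M-V/def2-TZVP//B3LYP-D3(BJ)/def2-SVP in the gas phase.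

Where does the count start? This is one molecule, so there are no separate partners to count from. The minimum at the reactant end of the path is a starting point of its own. Counted from there, the step has a barrier that comes to 8.4 kcal/mol above the minimum at the reactant end of the path, in electronic energy at ωB97M-V/def2-TZVP//B3LYP-D3(BJ)/def2-SVP in the gas phase.

Now the far end of the step. The path shows a reaction energy that comes to -28.1 kcal/mol between the minima at the two ends of the path, in electronic energy at ωB97M-V/def2-TZVP//B3LYP-D3(BJ)/def2-SVP in the gas phase. The step also has a reaction energy that comes to -28.1 kcal/mol between the reactant and the product, each at its lowest located minimum, in electronic energy at ωB97M-V/def2-TZVP//B3LYP-D3(BJ)/def2-SVP in the gas phase. The geometry method reports a reaction energy that comes to -24.4 kcal/mol between the minima at the two ends of the path, in electronic energy at B3LYP-D3(BJ)/def2-SVP in the gas phase. The blind forecast of -32.0 kcal/mol for the reaction energy in electronic energy between the reactant and the product, each at its lowest located minimum at ωB97M-V/def2-TZVP//B3LYP-D3(BJ)/def2-SVP in the gas phase came out 3.9 kcal/mol too low.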